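Which bonds change in this step, between which labelled atoms, and what barrier belongs to it? In `Clc1ccc([C:4]#[N+:7][S-:5])cc1.CC(=O)O[CH:3]=[CH2:2]>>CC(=O)O[C@@H:3]1[S:5][N:7]=[C:4](c2ccc(Cl)cc2)[CH2:2]1`, a para-chlorophenyl ring sits on C4, an acetoxy group sits on C3, and C2 is a bare methylene end. As drawn, from left to right, this step is a 1,3-dipolar cycloaddition of a nitrile sulfide to an alkene.

The first molecule, `[S-:5][N+:7]#[C:4]c1ccc(Cl)cc1`, is a chain of three atoms, C4, N7 and S5. C4 is joined to N7 by a triple bond and holds no hydrogen. N7 bears the formal positive charge, and S5, at the other end of the chain, bears the formal negative charge. The chlorine stands on the ring carbon para to the ring carbon that holds C4. The second molecule, `[CH2:2]=[CH:3]OC(C)=O`, is vinyl acetate. Its C2-C3 bond is drawn double; C3 bears one hydrogen and the oxygen of the acetoxy group, and C2 bears two hydrogens. The two ends of the chain, C4 and S5, are the atoms that meet the two alkene carbons.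

Two bonds form. The new bond C4-C2 joins the nitrile carbon to the methylene end, and the new bond S5-C3 joins sulfur to the carbon that holds the acetoxy group. C4-N7 drops to a double bond, and C2-C3 drops to a single bond. The sulfur-nitrogen bond stays in place as drawn, and the chlorophenyl ring and the acetoxy group appear unchanged. The product, `CC(=O)O[C@H:3]1[CH2:2][C:4](c2ccc(Cl)cc2)=[N:7][S:5]1`, holds a new five-membered ring of C3, S5, N7, C4 and C2 and has no formal charges; C3, now a stereocentre, bears the acetoxy group and one hydrogen.

Counted from the separated molecules: electronic energies, gas phase, geometries from B3LYP-D3(BJ)/def2-SVP throughout. This step's barrier reads 3.5 kcal/mol at B3LYP-D3(BJ)/def2-SVP and 6.1 kcal/mol at B3LYP-D3(BJ)/def2-TZVP, a move by +2.6 kcal/mol. Among the 453 steps of its class computed alike the median move is +3.0 kcal/mol; between +2.2 kcal/mol and +4.1 kcal/mol lie eight of ten: this step lies inside that span. What to allow for on a next step of this class computed alike: 1.1 kcal/mol around the barrier at B3LYP-D3(BJ)/def2-SVP with the class's median added, as in eight of ten or more of these steps. For this step the sum is 6.5 kcal/mol and the barrier at B3LYP-D3(BJ)/def2-TZVP 6.1 kcal/mol: 0.4 kcal/mol apart, within the allowance.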